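What can be known before anything is computed? The forecaster saw the structures, the bonds that change, the level and the medium, and it saw no number of the calculation. The reaction as drawn is `CC(C)[N:5]=[N+:9]=[N-:6].Fc1cc(F)cc(C[C:1]#[CH:3])c1>>CC(C)[n:5]1[n:9][n:6][cH:3][c:1]1Cc1cc(F)cc(F)c1`. As drawn, from left to right, this step is a 1,3-dipolar cycloaddition of an azide to an alkyne. Partner A is `CC(C)[N:5]=[N+:9]=[N-:6]`, which bears N5, N6 and N9, and partner B is `[CH:3]#[C:1]Cc1cc(F)cc(F)c1`, which bears C1 and C3.

In partner A the isopropyl group stands on N5, N9 is the middle nitrogen and N6 the terminal one. In partner B, C3 is the terminal alkyne carbon and carries the hydrogen, while C1 carries a methylene group that leads to the difluorophenyl ring. Two bonds form, N5-C1 and N6-C3, and these close a ring of five atoms: N5, N9, N6, C3 and C1. In the product the isopropyl group and the difluorobenzyl group stand on neighbouring ring atoms. How high is the barrier, how long are the two forming bonds at the transition state, and is that transition state early? The drawing alone answers none of these.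

The forecaster reasoned that the azide would have to bend and the alkyne would have to distort. It thought that neither partner was activated, and it judged that both costs would show in the barrier. The forecaster inferred a figure for the barrier from these costs. The forecaster mistook N6 for the more nucleophilic end, which in an azide is the substituted nitrogen, here N5. It reasoned that C3 was the more open and, probably mistakenly, the more electrophilic end of the alkyne; the terminal carbon of such an alkyne is usually the more nucleophilic end. The forecaster expected the groups on N5 and C1 to press on each other at the forming N5-C1 bond. N6-C3 should therefore be the shorter bond at the transition state, and N5-C1 should be the longer one. The forecaster expected a very exothermic reaction, so the transition state should be early, with both forming bonds still long.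

What, then, does the calculation say about the path and its geometry? The path runs in one stage. The bond between the two substituted atoms comes up for inspection, and the optimised structure has N5-C1 measuring 2.23 Å at the transition state. The forecast of 2.28 Å for N5-C1 is 0.05 Å longer than the calculated value and counts as a hit. The same question goes to the two terminal atoms, where the structure has N6-C3 measuring 2.11 Å. The forecast of 2.14 Å for N6-C3 is 0.03 Å longer than the calculated value and counts as a hit. And once the ring has closed? The distances are N5-C1 measuring 1.36 Å at the product end of the path and N6-C3 measuring 1.36 Å.

Now the cost, and an energy means nothing until its terms are fixed: the level is ωB97M-V/def2-TZVP//B3LYP-D3(BJ)/def2-SVP in the gas phase, the energies are given in electronic energy and a barrier is counted from the separated molecules, unless something else is named. The two molecules have to be bent into the shape of the saddle point, and they then interact there. What does each part come to? The 19.0 kcal/mol of electronic energy to distort partner A, the 8.6 kcal/mol of electronic energy to distort partner B and the electronic interaction energy of -16.6 kcal/mol between them add up to the barrier of 11.0 kcal/mol in electronic energy above the separated molecules at B3LYP-D3(BJ)/def2-SVP in the gas phase. The electronic distortion energy of partner B at B3LYP-D3(BJ)/def2-SVP in the gas phase, 8.6 kcal/mol, is smaller than that of partner A, 19.0 kcal/mol. Do the frontier orbitals single out a direction of electron flow? Partner A has the HOMO of partner A at -6.9 eV at B3LYP-D3(BJ)/def2-SVP and the LUMO of partner A at -0.7 eV at B3LYP-D3(BJ)/def2-SVP. Partner B has the HOMO of partner B at -7.0 eV at B3LYP-D3(BJ)/def2-SVP and the LUMO of partner B at -0.7 eV at B3LYP-D3(BJ)/def2-SVP. The gap from the HOMO of partner A to the LUMO of partner B at B3LYP-D3(BJ)/def2-SVP, 6.2 eV, and the gap from the HOMO of partner B to the LUMO of partner A at B3LYP-D3(BJ)/def2-SVP, 6.3 eV, are about the same. And what separates the two ends of the path? The calculation has a reaction energy of -76.3 kcal/mol between the separate, relaxed molecules of the two sides, in electronic energy at ωB97M-V/def2-TZVP//B3LYP-D3(BJ)/def2-SVP in the gas phase. The climb that counts here comes out as a 17.7 kcal/mol barrier above the separated molecules, in electronic energy at ωB97M-V/def2-TZVP//B3LYP-D3(BJ)/def2-SVP in the gas phase. The blind forecast of 26.0 kcal/mol for the barrier in electronic energy above the separated molecules at ωB97M-V/def2-TZVP//B3LYP-D3(BJ)/def2-SVP in the gas phase lies 8.3 kcal/mol over the calculated value.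

One question remains: how far has the bonding come at the saddle point? The measure for this needs a definition: by bond order is meant the Wiberg bond order in the IAO basis, by charge the IAO charge, at B3LYP-D3(BJ)/def2-SVP. The new bonds carry a bond order of 0.26 for N5-C1 at the transition state and a bond order of 0.34 for N6-C3. The old bonds of the two partners stand at a bond order of 1.48 for N5-N9, a bond order of 2.07 for N9-N6 and a bond order of 2.52 for C1-C3. Has charge passed between the partners by this point? Partner A bears a net charge of -0.02 e on partner A at the transition state, and partner B bears a net charge of 0.02 e on partner B at the transition state. Measured against the whole path, N5-C1 stands at 20% of its change in bond order at the transition state, and N6-C3 stands at 25% of its change in bond order. The two forming bonds have made 23% of their change in bond order on average. On the position of the saddle point along the path, the blind forecast that the transition state would be early holds: the transition state is early.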